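Bonds to make in `C/[N+:2]([CH2-:6])=[CH:7]/[C:1](C)=[O:4].C[C:3]#[CH:9]>>C[N:2]1[CH2:6][CH:9]=[C:3](C)[C@H:7]1[C:1](C)=[O:4]`: C7-C3 and C6-C9, and nothing drawn breaks outright. As drawn, from left to right, this step is a 1,3-dipolar cycloaddition of an azomethine ylide to an alkyne. 

Note to self on who is who. The ylide is `C/[N+:2]([CH2-:6])=[CH:7]/[C:1](C)=[O:4]`: N2 carries the formal plus charge, a methyl group, a double bond to C7 and a single bond to C6, and C6 is a methylene end with the formal minus charge. C7 bears one hydrogen and an acetyl group, with C1 as the carbonyl carbon and O4 as its oxygen. The alkyne is propyne, `C[C:3]#[CH:9]`: C9 is the terminal carbon with its hydrogen, and C3 is the internal carbon with a methyl group. The product is `C[N:2]1[CH2:6][CH:9]=[C:3](C)[C@H:7]1[C:1](C)=[O:4]`, a five-membered ring in which C7 is a stereocentre as drawn, with the acetyl group on it, and N2 is neutral with three single bonds. C3-C9 is a triple bond in the alkyne and a double bond in the ring.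

A solvent model enters by single points alone, on the geometries optimised in the gas phase; barriers are told in electronic energy, at B3LYP-D3(BJ)/def2-SVP; the zero of every barrier is the separated molecules. This step's barrier stands at 4.4 kcal/mol in the gas phase and at 5.9 kcal/mol in a conductor-like polarizable continuum model of toluene; the shift with the change of medium is +1.5 kcal/mol. With 142 steps of this class counted, this change of medium moves the barrier by +1.4 kcal/mol in the median; +1.0 kcal/mol to +1.7 kcal/mol covers eight of ten steps; this step belongs to those counted and lies within that span. Should a further step of the class come up, add 1.4 kcal/mol to its barrier in the gas phase to estimate the one in the conductor-like model of toluene, in most cases within 0.4 kcal/mol, the span's greatest distance from the median; that margin is on the change of medium alone. On the present step 4.4 kcal/mol plus 1.4 kcal/mol comes out at 5.8 kcal/mol, and the calculation in the conductor-like model of toluene has 5.9 kcal/mol, and that leaves 0.1 kcal/mol, inside the margin; had nothing been added, 1.5 kcal/mol would lie between the two.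

How often such an estimate holds was counted on some computed cases of the class; for further cases it may hold less often.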